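The ethyl member is `CCC(C)(C)[C:2]#[CH:1].C[S:3][OH:8]>>CCC(C)(C)[C:2](=[CH2:1])[S@:3](C)=[O:8]`, and the oxazol-2-yl member is `CC(C)(c1ncco1)[C:2]#[CH:1].C[S:3][OH:8]>>CC(C)(c1ncco1)[C:2](=[CH2:1])[S@:3](C)=[O:8]`.

The two reactions shown share their class: either one, taken from left to right as drawn, is a syn addition of a sulfenic acid to an alkyne over five centres, giving the vinyl sulfoxide.

The single change between the two structures is one group: an ethyl group in the ethyl member, and in the oxazol-2-yl member a five-membered ring attached through its carbon between nitrogen and oxygen. The left-hand side of each reaction holds two separate molecules. One is a terminal alkyne, with C1 carrying its own hydrogen and triply bonded to C2. The other is the sulfenic acid, with a methyl group on S3 and with S3 bonded to O8, which carries H8. The right-hand side of each reaction holds one molecule, the vinyl sulfoxide, in which C1 is a methylene end and C2 carries the sulfinyl sulfur. In both members C1-H8 and C2-S3 are new bonds, and O8-H8 is gone. C1-C2 is triple on the left and double on the right, and the sulfur-oxygen bond is single on the left and drawn double on the right. On both sides of each reaction, the changed group stands on the quaternary carbon attached to C2. That places it next to a carbon whose bonds change, two bonds from C2 and three from C1.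

Which member has the lower, that is the more negative, reaction energy is said only for differences above 1.0 kcal/mol; the same structures, those optimised in the gas phase, are used in both media; only the medium changes; the reaction energies stay electronic and at B3LYP-D3(BJ)/def2-SVP; both reaction energies are defined alike: the difference between the separate, relaxed molecules of the two sides, with the left-hand side subtracted.

The ethyl member has a reaction energy of -24.9 kcal/mol in the gas phase, the oxazol-2-yl member one of -28.2 kcal/mol; the oxazol-2-yl member's reaction energy is the lower of the two, by 3.3 kcal/mol.

For the reaction energy in a conductor-like polarizable continuum model of acetonitrile the calculation returns -24.5 kcal/mol for the ethyl member and -26.5 kcal/mol for the oxazol-2-yl member: the oxazol-2-yl member is lower in reaction energy by 2.0 kcal/mol.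

The oxazol-2-yl member's reaction energy less the ethyl member's equals the energy of an exchange on paper, in which the oxazol-2-yl member's reaction runs forwards and the ethyl member's backwards.

Putting the conductor-like model of acetonitrile in place of the gas phase shifts the ethyl member's reaction energy by +0.4 kcal/mol and the oxazol-2-yl member's by +1.7 kcal/mol; the difference was -3.3 kcal/mol and becomes -2.0 kcal/mol: a change of 1.3 kcal/mol.

For 279 counted pairs from 200 reactions of the class, one reaction energy shifts by 0.9 kcal/mol and a pair's difference by 0.5 kcal/mol (median sizes); in eight pairs out of ten the difference changes by 1.0 kcal/mol at most; a lower member is named in the gas phase in 191 pairs; in the conductor-like model of acetonitrile that member stays lower in 176, gives way in none, and the call is too close in 15; this pair was itself counted for the class.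

For one more pair from the class, estimate the difference in the conductor-like model of acetonitrile by the one in the gas phase; eight times out of ten the two lie within 1.0 kcal/mol; of the 191 ranked pairs the ranking survives in 176; one reaction energy alone shifts by 0.9 kcal/mol in the median, more than the 0.5 kcal/mol of a difference but short of double; the accuracy of the continuum model is not what these counts test.

For this pair the rule is off by 1.3 kcal/mol, a miss outside the 1.0 kcal/mol that covers eight pairs in ten; the ranking is the same both times: the oxazol-2-yl member lies lower in the gas phase and in the conductor-like model of acetonitrile.

How often such an estimate holds was counted on some computed cases of the class; for further cases it may hold less often.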